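A single atom separates the two reactions: the difluoromethyl group of `CC(C)=CC(F)F` carries a hydrogen where the trifluoromethyl group of `CC(C)=CC(F)(F)F` carries a fluorine. The partner, `[O-][N+]1=CCCC1`, is shared. For the difluoromethyl member the reaction as drawn is `C1C[N+:4]([O-:6])=[CH:1]C1.C[C:5](C)=[CH:8]C(F)F>>C[C:5]1(C)[C@@H:1]2CCC[N:4]2[O:6][C@H:8]1C(F)F`, and the trifluoromethyl member forms the same two bonds.

Where does the change sit? The group stands on C8, and C8 is an atom that gains a bond. C1-C5 forms and O6-C8 forms, and these close a ring of five atoms: C1, N4, O6, C8 and C5. C1-N4 drops to a single bond and C5-C8 drops to a single bond. The varied group itself is neither made nor broken, and it stands right beside one of the new bonds.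

Three things are open. Does this one exchange touch the barrier at all? If it does, can any trace of it be found at the transition state? And does the end of the step register it?

A sceptic wants the barrier settled ahead of everything else, and a barrier needs a stated convention: unless the sentence names something else, read every energy as electronic energy at ωB97M-V/def2-TZVP on geometries from B3LYP-D3(BJ)/def2-SVP in the gas phase and every barrier as measured from the separated molecules. For this pair, from the trifluoromethyl member to the difluoromethyl member the barrier in electronic energy above the separated molecules at ωB97M-V/def2-TZVP//B3LYP-D3(BJ)/def2-SVP in the gas phase goes down by 1.1 kcal/mol, from 14.9 kcal/mol to 13.8 kcal/mol.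

Is that gap written anywhere in the two transition states? Answering this takes forming bonds and charges, and those terms need fixing: the charges are IAO charges and the bond orders are of Wiberg's kind, in the IAO basis, at B3LYP-D3(BJ)/def2-SVP. The group stands on C8. The bond to ask about next is O6-C8, then C1-C5, at the other alkene carbon. One finding covers both bonds and the atoms around them: the two members are about the same in the C1-C5 distance, the O6-C8 distance, the charge on C1, the charge on O6 and the charge on C5, all at the transition state.

That leaves C8 itself, the atom that carries the group. What charge stands there in each member? The difluoromethyl member shows a charge of -0.12 e on C8 at the transition state of the difluoromethyl member, and the trifluoromethyl member shows a charge of -0.14 e on C8 at the transition state of the trifluoromethyl member.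

Where on the path does each saddle point stand? The transition state is central in both members.

Where does the step end? The products are `CC1(C)[C@@H]2CCCN2O[C@H]1C(F)F` and `CC1(C)[C@@H]2CCCN2O[C@H]1C(F)(F)F`, and the energies of these two closed rings still have to be checked against their starting materials. The reaction energy in electronic energy between the separate, relaxed molecules of the two sides at ωB97M-V/def2-TZVP//B3LYP-D3(BJ)/def2-SVP in the gas phase for the trifluoromethyl member, -29.2 kcal/mol, and that for the difluoromethyl member, -30.2 kcal/mol, are about the same.

One check remains for a sceptic: how much of the barrier comparison rests on the energy method used? The barrier in electronic energy above the separated molecules at B3LYP-D3(BJ)/def2-SVP in the gas phase for the difluoromethyl member, 8.0 kcal/mol, is lower than that for the trifluoromethyl member, 9.1 kcal/mol.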